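The 4-pyridyl member is drawn as `C[CH:1]=[N+:5]=[N-:7].c1cc([C:8]#[CH:2])ccn1>>C[C@@H:1]1[N:5]=[N:7][C:8](c2ccncc2)=[CH:2]1`, and the oxazol-2-yl member as `C[CH:1]=[N+:5]=[N-:7].c1coc([C:8]#[CH:2])n1>>C[C@H:1]1[N:5]=[N:7][C:8](c2ncco2)=[CH:2]1`. The pair shown is made of two reactions of a single class: each time, from left to right as drawn, a 1,3-dipolar cycloaddition of a diazo compound to an alkyne.

Both members have the same diazo compound on the left-hand side, a chain of C1, N5 and N7 with a methyl group and a hydrogen on C1. Each pairs it with a terminal alkyne, whose triple bond joins C8 to C2 and whose C2 carries a hydrogen. The right-hand side of each reaction is a single molecule with a five-membered ring of C1, N5, N7, C8 and C2. Two bonds are new on that side, C1-C2 and N7-C8, and they close the ring. C1-N5 drops to a single bond and C2-C8 drops to a double bond, so no bond between these atoms is gone entirely. The formal charges on N5 and N7 are absent from the right-hand side.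

The one group changed is the substituent on C8. In the 4-pyridyl member it is a six-membered ring with one nitrogen, joined to C8 through the ring carbon opposite that nitrogen. In the oxazol-2-yl member it is a five-membered ring with one oxygen and one nitrogen, joined to C8 through the carbon between those two. The group stands directly on C8, an atom whose bonds change: on the left-hand side C8 is one end of the triple bond, and on the right-hand side it is the ring carbon bound to N7.

The four reaction energies are electronic energies, computed for the gas phase; lower means further towards the negative; at 1.0 kcal/mol or less apart, two reaction energies are too close to call; the same structures, those optimised at B3LYP-D3(BJ)/def2-SVP, are used at both levels; a reaction energy is, for both members, the difference between the separate, relaxed molecules of the two sides, left-hand side subtracted from right-hand side. At B3LYP/def2-SVP, -51.5 kcal/mol is computed as the reaction energy of the 4-pyridyl member, -53.1 kcal/mol as that of the oxazol-2-yl member; the two differ by 1.6 kcal/mol, with the oxazol-2-yl member the lower. At B3LYP-D3(BJ)/def2-SVP the 4-pyridyl member shows a reaction energy of -57.5 kcal/mol, the oxazol-2-yl member one of -58.5 kcal/mol; with a difference of 1.0 kcal/mol no lower member is named. Subtracting the 4-pyridyl member's reaction energy from the oxazol-2-yl member's gives the energy of a formal exchange: the oxazol-2-yl member's reaction forwards, the 4-pyridyl member's backwards. Between B3LYP/def2-SVP and B3LYP-D3(BJ)/def2-SVP the shifts in reaction energy are -6.0 kcal/mol for the 4-pyridyl member, -5.4 kcal/mol for the oxazol-2-yl member; the difference reads -1.6 kcal/mol at B3LYP/def2-SVP and -1.0 kcal/mol at B3LYP-D3(BJ)/def2-SVP and so changes by 0.6 kcal/mol. For 566 counted pairs from 491 reactions of the class, the median sizes are 6.8 kcal/mol for the shift of a reaction energy and 0.8 kcal/mol for the change of a difference; in eight pairs out of ten the change stays at 1.6 kcal/mol or less; for the 415 pairs that can be ranked at B3LYP/def2-SVP, the ranking at B3LYP-D3(BJ)/def2-SVP is the same in 372, reversed in 7 and too close to call in 36; the pairs counted for the class include this pair. Given a further pair from this class, take the difference as it stands at B3LYP/def2-SVP and use that value at B3LYP-D3(BJ)/def2-SVP: eight pairs out of ten stay within 1.6 kcal/mol; of the 415 ranked pairs the ranking survives in 372; a difference changes by 0.8 kcal/mol in the median, a reaction energy on its own shifts by 6.8 kcal/mol: at least twice as much; what is measured is the change of level, not the error of either level. The rule, applied to this pair, misses by 0.6 kcal/mol, within the 1.6 kcal/mol allowed; and a ranking is possible at B3LYP/def2-SVP (the oxazol-2-yl member lower) but not at B3LYP-D3(BJ)/def2-SVP.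

How often such an estimate holds was counted on some computed cases of the class; for further cases it may hold less often.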